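Two bonds have to be made in `COC(=O)C[C:3](/[CH:9]=[CH:8]/COC[CH:4]=[CH2:7])=[CH2:2]>>COC(=O)C[C:3]1=[CH:9][C@H:8]2COC[C@H:4]2[CH2:7][CH2:2]1`: C8-C4 and C2-C7. In the drawing, C3-C2, C8-C9 and C4-C7 each drops to a single bond, and C9-C3 rises to a double bond. The product as drawn holds a six-membered ring of carbon atoms fused to a five-membered ring that contains the ether oxygen. The step drawn here, read from left to right, is an intramolecular Diels-Alder reaction.

The saddle point and the minima on both sides were optimised at B3LYP-D3(BJ)/def2-SVP, and at the saddle point the ring fusion is cis. Every other level in this account is a single point on those structures. A sceptic has two things to ask of any barrier: how high is it at a named level, and how far does the number differ from one level to another? The same two questions apply to the reaction energy.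

Here the level is B3LYP-D3(BJ)/def2-SVP in the gas phase, energies are told in electronic energy and a barrier is measured from the reactant at its lowest located minimum, save where something else is named. The step faces an 18.0 kcal/mol barrier above the reactant at its lowest located minimum, in electronic energy at B3LYP-D3(BJ)/def2-SVP in the gas phase. Beside it stands a -39.6 kcal/mol reaction energy between the reactant and the product, each at its lowest located minimum, in electronic energy at B3LYP-D3(BJ)/def2-SVP in the gas phase.

What does M06-2X/6-31G(d) make of the same step? The calculation assigns it a 20.2 kcal/mol barrier above the reactant at its lowest located minimum, in electronic energy at M06-2X/6-31G(d)//B3LYP-D3(BJ)/def2-SVP in the gas phase. The overall change comes out as a -45.1 kcal/mol reaction energy between the reactant and the product, each at its lowest located minimum, in electronic energy at M06-2X/6-31G(d)//B3LYP-D3(BJ)/def2-SVP in the gas phase. How far is that barrier from the one at the level of the geometry? In electronic energy in the gas phase, the change from B3LYP-D3(BJ)/def2-SVP to M06-2X/6-31G(d)//B3LYP-D3(BJ)/def2-SVP raises the barrier, counted from the reactant at its lowest located minimum, by 2.2 kcal/mol.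

Which numbers come with another basis set, M06-2X/6-311+G(d,p)? The step now shows a 22.4 kcal/mol barrier above the reactant at its lowest located minimum, in electronic energy at M06-2X/6-311+G(d,p)//B3LYP-D3(BJ)/def2-SVP in the gas phase. Its overall change is a -40.6 kcal/mol reaction energy between the reactant and the product, each at its lowest located minimum, in electronic energy at M06-2X/6-311+G(d,p)//B3LYP-D3(BJ)/def2-SVP in the gas phase. The same check is owed again: in electronic energy in the gas phase, the change from B3LYP-D3(BJ)/def2-SVP to M06-2X/6-311+G(d,p)//B3LYP-D3(BJ)/def2-SVP raises the barrier, counted from the reactant at its lowest located minimum, by 4.4 kcal/mol.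

A different functional remains to be asked, PBE0-D3(BJ)/def2-TZVP. Its barrier is an 18.2 kcal/mol barrier above the reactant at its lowest located minimum, in electronic energy at PBE0-D3(BJ)/def2-TZVP//B3LYP-D3(BJ)/def2-SVP in the gas phase. With it comes a -45.7 kcal/mol reaction energy between the reactant and the product, each at its lowest located minimum, in electronic energy at PBE0-D3(BJ)/def2-TZVP//B3LYP-D3(BJ)/def2-SVP in the gas phase. And the distance from the level of the geometry? In electronic energy in the gas phase, the change from B3LYP-D3(BJ)/def2-SVP to PBE0-D3(BJ)/def2-TZVP//B3LYP-D3(BJ)/def2-SVP moves the barrier, counted from the reactant at its lowest located minimum, by 0.2 kcal/mol: the two values count as about the same.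

One level is left, ωB97X-D/def2-TZVP, and the questions stay the same. The step is assigned a 24.9 kcal/mol barrier above the reactant at its lowest located minimum, in electronic energy at ωB97X-D/def2-TZVP//B3LYP-D3(BJ)/def2-SVP in the gas phase. Alongside stands a -42.2 kcal/mol reaction energy between the reactant and the product, each at its lowest located minimum, in electronic energy at ωB97X-D/def2-TZVP//B3LYP-D3(BJ)/def2-SVP in the gas phase. The last check reads against the same starting level: in electronic energy in the gas phase, the change from B3LYP-D3(BJ)/def2-SVP to ωB97X-D/def2-TZVP//B3LYP-D3(BJ)/def2-SVP raises the barrier, counted from the reactant at its lowest located minimum, by 6.9 kcal/mol.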